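`C[N+:4](=[CH2:1])[N-:6]C(=O)C(F)(F)F.COC(=O)OC[C:7]#[CH:3]>>COC(=O)OC[C:7]1=[CH:3][N:6](C(=O)C(F)(F)F)[N:4](C)[CH2:1]1`

`C[N+:4](=[CH2:1])[N-:6]C(=O)C(F)(F)F.FC(F)(F)C[C:7]#[CH:3]>>C[N:4]1[CH2:1][C:7](CC(F)(F)F)=[CH:3][N:6]1C(=O)C(F)(F)F`

The two reactions drawn here belong to one class: read from left to right, each is a 1,3-dipolar cycloaddition of an azomethine imine to an alkyne.

A single group separates the two reactions: the methoxycarbonyloxy member carries a methoxycarbonyloxy group where the trifluoromethyl member carries a trifluoromethyl group, and the rest of the two drawings is the same. In each member the alkyne is terminal: C3 bears a hydrogen, and C7 bears a methylene carbon, which in turn bears the varied group. In the methoxycarbonyloxy member an oxygen of the group is the atom bonded to that methylene carbon; in the trifluoromethyl member it is the group's carbon. The azomethine imine is one and the same molecule in both members. Its C1 is a methylene end, doubly bonded to N4, which bears a methyl group and a formal positive charge. N4 is bonded to N6, which bears a formal negative charge and a trifluoroacetyl group; this group is the same in both members. Two bonds form in each reaction: C1-C7 and N6-C3. C1-N4 drops to a single bond, C7-C3 drops to a double bond, and no bond breaks. The varied group is bonded to neither C7 nor C3: one methylene carbon lies between it and C7, an atom that gains a bond. Each product is a five-membered ring of N4, C1, C7, C3 and N6, free of formal charges, with a double bond between C7 and C3. In it N4 bears the methyl group, N6 the trifluoroacetyl group, and C7 the methylene carbon with the varied group.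

For either member a barrier is the height above the separated molecules; the kind of energy and the level stay the same throughout: electronic energy, at B3LYP-D3(BJ)/def2-SVP; which barrier is the lower is said only for gaps over 1.0 kcal/mol; both media use one set of geometries, optimised in the gas phase.

In the gas phase one finds a barrier of 3.4 kcal/mol for the methoxycarbonyloxy member and of 5.6 kcal/mol for the trifluoromethyl member: the methoxycarbonyloxy member has the lower barrier, by 2.2 kcal/mol.

The methoxycarbonyloxy member's barrier stands at 9.5 kcal/mol and the trifluoromethyl member's at 10.3 kcal/mol in a conductor-like polarizable continuum model of acetonitrile: the two lie 0.8 kcal/mol apart, too close to call.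

The barriers move by +6.1 kcal/mol for the methoxycarbonyloxy member and by +4.7 kcal/mol for the trifluoromethyl member between the gas phase and the conductor-like model of acetonitrile; the gap between the two, counted as the trifluoromethyl member's barrier less the methoxycarbonyloxy member's, changes from +2.2 kcal/mol to +0.8 kcal/mol, by 1.4 kcal/mol.

Among 150 counted pairs that 171 reactions of the class form, by size, the median move is 3.3 kcal/mol for a barrier and 0.6 kcal/mol for a gap, and eight gaps of ten move by 1.2 kcal/mol or less; where the gap is called in the gas phase, in 104 pairs, the order holds in the conductor-like model of acetonitrile in 83, turns in none and is too close to call in 21; this pair is among those counted.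

Should a further pair of this class come up, the gap in the conductor-like model of acetonitrile is estimated as the gap in the gas phase, plus or minus 1.2 kcal/mol in eight cases of ten; a single barrier is another matter: its median move, 3.3 kcal/mol, is at least twice the gap's, 0.6 kcal/mol; these numbers are on the change of medium alone, not on how true the continuum model is.

Worked on this pair: a move of 1.4 kcal/mol, beyond the allowance of 1.2 kcal/mol; and the order that is called in the gas phase cannot be called in the conductor-like model of acetonitrile.

How often such an estimate holds was counted on some computed cases of the class; for further cases it may hold less often.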